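`C[CH:6]=[C:4]=O.CC(C)C=[C:8]=[O:9]`

C6-C8 and C4-O9 are the two bonds to make here. Nothing breaks outright as drawn: C6-C4 drops to a single bond, and C8-O9 drops to a single bond. The partners are `C[CH:6]=[C:4]=O`, which brings C6 and C4, and `CC(C)C=[C:8]=[O:9]`, which brings C8 and O9. C6 carries the methyl group, and the carbon next to C8 carries the isopropyl group. The result is `CC(C)/C=[C:8]1/[C@H:6](C)[C:4](=O)[O:9]1`. The product as drawn holds a four-membered ring. C4 keeps its carbonyl oxygen, and C8 keeps its double bond to the carbon with the isopropyl group. As drawn, from left to right, this step is a [2+2] cycloaddition of two ketenes to a 4-alkylidene beta-lactone (the diketene type).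

Now the thing I want straight for later: what is "the barrier" of this step? There is one saddle point, so how many numbers can honestly be quoted for it? Where does the count start, and what happens to the number when the energies are redone on the same geometries?

Convention for these notes: barriers are counted from the separated molecules; unless something else is named they are given in electronic energy, in the gas phase, at ωB97M-V/def2-TZVP//B3LYP-D3(BJ)/def2-SVP. The calculation gives the step an 18.1 kcal/mol barrier in electronic energy above the separated molecules at ωB97M-V/def2-TZVP//B3LYP-D3(BJ)/def2-SVP in the gas phase.

Where else can the count start? The minimum at the reactant end of the path is a starting point of its own. The saddle point carries a 20.6 kcal/mol barrier in electronic energy above the complex of the two partners at ωB97M-V/def2-TZVP//B3LYP-D3(BJ)/def2-SVP in the gas phase.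

How far apart do the two zeros lie at the level of the geometries? Counted from the complex of the two partners the barrier in electronic energy at B3LYP-D3(BJ)/def2-SVP in the gas phase is 3.7 kcal/mol higher than counted from the separated molecules. Keep basis-set superposition in mind: with a double-zeta basis, partners that sit close use each other's basis functions, so the complex and the saddle point both come out a few kcal/mol too low relative to the separated molecules.

Next, the level. The structures stay put and only the energy evaluation changes, so what does each choice give? The barrier in electronic energy above the separated molecules in the gas phase, always with the saddle point and the minima on both sides as optimised at B3LYP-D3(BJ)/def2-SVP, comes to 17.3 kcal/mol at B3LYP-D3(BJ)/def2-SVP, 21.0 kcal/mol at B3LYP/6-31G(d), 15.9 kcal/mol at B3LYP-D3(BJ)/6-31G(d) and 18.1 kcal/mol at ωB97M-V/def2-TZVP.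

Now each shift against the level of the geometries. Going from B3LYP-D3(BJ)/def2-SVP to B3LYP/6-31G(d)//B3LYP-D3(BJ)/def2-SVP, in electronic energy in the gas phase, raises the barrier, counted from the separated molecules, by 3.7 kcal/mol. And going from B3LYP-D3(BJ)/def2-SVP to B3LYP-D3(BJ)/6-31G(d)//B3LYP-D3(BJ)/def2-SVP, in electronic energy in the gas phase, lowers the barrier, counted from the separated molecules, by 1.4 kcal/mol.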